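`CCOC(=O)c1ccc(-[c:9]2[n:3][s:2][c:1](=O)[o:5]2)cc1>>CCOC(=O)c1ccc([C:9]#[N+:3][S-:2])cc1.O=[C:1]=[O:5]`

`O=[c:1]1[o:5][c:9](-c2ccc(Oc3ccccc3)cc2)[n:3][s:2]1>>O=[C:1]=[O:5].c1ccc(Oc2ccc([C:9]#[N+:3][S-:2])cc2)cc1`

As drawn, from left to right, either reaction is a loss of carbon dioxide from a 1,3,4-oxathiazol-2-one to a nitrile sulfide.

One group is swapped between the two structures: the ethoxycarbonyl member carries an ethyl ester on its benzene ring, and the phenoxy member carries at that same position an oxygen linked to a second benzene ring. Everything else in the two drawings is the same. Each molecule is a benzene ring with two substituents para to each other. One is the changed group, and the other is a five-membered ring. Going round that ring, the atoms run C1, S2, N3, C9, O5 and back to C1. C1 is a carbonyl carbon with an oxygen outside the ring, and C9 is the ring atom that holds the benzene ring.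

In both members, two ring bonds break, C9-O5 and S2-C1, and the ring comes apart into two products. C1 leaves with O5 and the carbonyl oxygen as carbon dioxide, and C1-O5 rises to a double bond. C9 remains on the benzene ring, now at the head of a chain with N3 and S2, and C9-N3 rises to a triple bond. That chain has a formal positive charge on N3 and a formal negative charge on S2.

The changed group sits on neither a reacting atom nor a neighbour of one. It stands on the benzene carbon opposite the one joined to C9, and it is carried unaltered into the nitrile sulfide.

A gap is called only where it is larger than 1.0 kcal/mol; for either member a barrier is the height above the reactant at its lowest located minimum; the numbers compared are electronic energies in the gas phase; the energies at both levels rest on the geometries optimised at B3LYP-D3(BJ)/def2-SVP.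

The ethoxycarbonyl member comes to a barrier of 34.2 kcal/mol at B3LYP-D3(BJ)/def2-SVP, the phenoxy member to one of 33.4 kcal/mol; with 0.8 kcal/mol between the two, the barriers are too close to call.

The ethoxycarbonyl member's barrier stands at 33.7 kcal/mol and the phenoxy member's at 32.5 kcal/mol at B3LYP-D3(BJ)/def2-TZVP; the phenoxy member's is the lower by 1.2 kcal/mol.

The change from B3LYP-D3(BJ)/def2-SVP to B3LYP-D3(BJ)/def2-TZVP moves the ethoxycarbonyl member's barrier by -0.5 kcal/mol and the phenoxy member's by -0.9 kcal/mol; taken as the phenoxy member's barrier less the ethoxycarbonyl member's, the gap is -0.8 kcal/mol at B3LYP-D3(BJ)/def2-SVP and -1.2 kcal/mol at B3LYP-D3(BJ)/def2-TZVP, a move of 0.4 kcal/mol.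

With 189 pairs of 157 reactions of this class counted, by size, the median move is 0.6 kcal/mol for a barrier and 0.2 kcal/mol for a gap, and eight gaps of ten move by 0.4 kcal/mol or less; among the 73 pairs with a called gap at B3LYP-D3(BJ)/def2-SVP the order is the same at B3LYP-D3(BJ)/def2-TZVP for 72, the other way round for none and too close to call for 1; this pair is one of those counted.

Where a further pair of the class comes in, what the gap is at B3LYP-D3(BJ)/def2-SVP serves as the estimate at B3LYP-D3(BJ)/def2-TZVP, and eight of ten stay within 0.4 kcal/mol of that; the barriers themselves move at least twice as far: 0.6 kcal/mol in the median against 0.2 kcal/mol; what is counted is what the change of level does to a pair's gap, not the error of either level.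

Here the gap moves by 0.4 kcal/mol, which is within the allowance of 0.4 kcal/mol; too close to call at B3LYP-D3(BJ)/def2-SVP, the pair's order is called at B3LYP-D3(BJ)/def2-TZVP: the phenoxy member has the lower barrier.

How often such an estimate holds was counted on some computed cases of the class; for further cases it may hold less often.

With the geometries unchanged, a better level, ωB97M-V/def2-TZVP, gives barriers of 42.2 kcal/mol for the ethoxycarbonyl member and 40.4 kcal/mol for the phenoxy member.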